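Start with the groups on the reacting atoms, as the reaction is drawn: `CC[C:2](C)=[N+:8]=[N-:9].CS[C:4]#[CH:3]>>CC[C@:2]1(C)[N:8]=[N:9][C:4](SC)=[CH:3]1`. The step drawn here, read from left to right, is a 1,3-dipolar cycloaddition of a diazo compound to an alkyne. What does the diazo compound `CC[C:2](C)=[N+:8]=[N-:9]` carry? Its carbon, C2, bears an ethyl group and a methyl group and has no hydrogen. C2 is joined by a double bond to N8, which carries the formal positive charge, and N8 is joined by a double bond to N9, which carries the formal negative charge. You have three atoms in a row here, C2, N8 and N9, and the two ends of that row are the atoms that take on new partners. And the alkyne `[CH:3]#[C:4]SC`? Its two carbons differ: C4 bears a methylthio group through sulfur, and C3 bears one hydrogen. Which way round do the two molecules meet? Read it off the labels: C2 goes to C3, the carbon with the hydrogen, and N9 goes to C4, the carbon with the sulfur. So C2-C3 forms and N9-C4 forms, two new bonds in the same step. What happens to the old bonds? C2-N8 drops to a single bond, and C3-C4 drops to a double bond. Now look at the product `CC[C@@:2]1(C)[CH:3]=[C:4](SC)[N:9]=[N:8]1`: what is new is a five-membered ring, with no formal charge left on either nitrogen. C2 now bears four different groups, and the product is drawn with one configuration at that centre. Gas phase, electronic energies, barriers from the separated molecules; the geometries come from B3LYP-D3(BJ)/def2-SVP. This step's barrier reads 12.5 kcal/mol at B3LYP/def2-SVP and 5.8 kcal/mol at B3LYP-D3(BJ)/def2-SVP, a move by -6.7 kcal/mol. That move has a median of -7.9 kcal/mol in its class (226 steps computed alike) and runs from -9.7 kcal/mol to -6.2 kcal/mol in eight of ten: this step lies inside that span. A next step of this class computed alike: its barrier at B3LYP/def2-SVP plus the class's median, give or take 1.8 kcal/mol, is what to expect at B3LYP-D3(BJ)/def2-SVP: it held in eight of ten or more of these steps. On this step itself 12.5 kcal/mol with the median added gives 4.6 kcal/mol, 1.2 kcal/mol from the 5.8 kcal/mol at B3LYP-D3(BJ)/def2-SVP: within that allowance.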